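`C[N:2]=[N+:6]=[N-:5].CCO[C:4]1=[CH:3]CCCC1`

I need two new bonds, N2-C3 and N5-C4, and this is the step that has to make them: `C[N:2]=[N+:6]=[N-:5].CCO[C:4]1=[CH:3]CCCC1>>CCO[C@:4]12CCCC[C@H:3]1[N:2](C)[N:6]=[N:5]2`. I start with the left side. N2 carries the methyl group. N6, in the middle of the three nitrogens, has the formal positive charge. N5, at the end of the chain, has the formal negative charge. In the other molecule C3 and C4 share a double bond. C4 carries the ethoxy group, and C3 carries one hydrogen. The carbon ring of that molecule has six members. The step drawn here, read from left to right, is a 1,3-dipolar cycloaddition of an azide to an alkene.

Now the right side. C3-C4 drops to a single bond. N2-N6 drops to a single bond as well. N6-N5 is drawn double on both sides. Each new bond joins a nitrogen to a carbon: N2 pairs with C3, and N5 pairs with C4, the carbon with the ethoxy group. N2 now holds three bonds, to the methyl carbon, to N6 and to C3. The product holds a new ring of five atoms, fused to the carbon ring. It has no formal charge left on any atom. That is the drawing done, and I can walk the path.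

By bond order is meant the Wiberg bond order in the IAO basis, by charge the IAO charge. Unless the sentence names something else, read every energy as electronic energy at B3LYP-D3(BJ)/def2-SVP in the gas phase and every barrier as measured from the complex of the two partners.

I watch two atom pairs, N2 with C3 and N5 with C4. In the calculation, at 25% of the stretch of the path in which the bonds change, the electronic energy at B3LYP-D3(BJ)/def2-SVP in the gas phase is 24.9 kcal/mol above the complex of the two partners, with N2-C3 at 2.27 Å (bond order 0.19), N5-C4 at 2.32 Å (0.19).

Where does the transition state lie? The transition state comes at 40% of the stretch of the path in which the bonds change. How far have the bond changes come there? Judged by how far the bond changes have come at the transition state, 36% on average (under 40% early, over 60% late), the transition state is early; the per cent of the stretch says where it lies on the way, which is another measure. And how high does it stand? The calculation gives a barrier of 27.2 kcal/mol at B3LYP-D3(BJ)/def2-SVP in the gas phase, in electronic energy, above the complex of the two partners. Beside it I put a barrier of 31.8 kcal/mol at ωB97M-V/def2-TZVP//B3LYP-D3(BJ)/def2-SVP in the gas phase, in electronic energy, above the complex of the two partners.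

I stay on the same pairs, N2 with C3 and N5 with C4. At 51% of the stretch of the path in which the bonds change, the electronic energy at B3LYP-D3(BJ)/def2-SVP in the gas phase is 25.9 kcal/mol above the complex of the two partners, with N2-C3 at 2.02 Å (bond order 0.48), N5-C4 at 2.06 Å (0.47). From the point at 51% of that stretch the energy has 45.1 kcal/mol yet to fall to the minimum at the product end of the path. The calculation assigns the step a -19.2 kcal/mol reaction energy at B3LYP-D3(BJ)/def2-SVP in the gas phase, in electronic energy, between the minima at the two ends of the path.

Do N2-C3 and N5-C4 change together or one after the other? Along the path N2-C3 and N5-C4 change together.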